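The bonds at stake can be read from the reaction as drawn, `CO[C@H:4]1[CH2:1][C:9](c2ccccc2)=[N:5]1>>CO/[CH:4]=[N:5]/[C:9](c1ccccc1)=[CH2:1]`. C1-C4 breaks. N5-C4 rises to a double bond. C1-C9 rises to a double bond. C9-N5 drops to a single bond. The ring drawn in the reactant has four members, and the break of one ring bond leaves an open chain. Of the four bonds named, one is lost outright and three change their order; no bond forms between atoms that were apart in the reactant. The methoxy group stays on C4 and the phenyl group stays on C9, and the product is an open chain with C4, N5, C9 and C1 in a row.

As drawn, from left to right, this step is a four-electron ring opening of a 1-azetine.

How high is the saddle point between these two structures? Which figure is meant when someone speaks of the barrier of this step, and does the figure move when the kind of energy changes, and in which direction? A single saddle point can be quoted as several barriers, each correct for its own definition, and the definition has to stand beside the figure.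

Energies are given in electronic energy at ωB97M-V/def2-TZVP//B3LYP-D3(BJ)/def2-SVP in the gas phase, unless something else is named, and a barrier is counted from the reactant at its lowest located minimum. The reference figure for this step is a barrier in electronic energy above the reactant at its lowest located minimum at ωB97M-V/def2-TZVP//B3LYP-D3(BJ)/def2-SVP in the gas phase that comes to 25.6 kcal/mol.

The bare electronic energy is the start of a ladder of corrections, and the rung above it brings in the vibrations at their zero point. Here the calculation has a barrier in electronic energy with zero-point energy above the reactant at its lowest located minimum at ωB97M-V/def2-TZVP//B3LYP-D3(BJ)/def2-SVP in the gas phase that comes to 24.1 kcal/mol. Enthalpy is the next rung, and the step shows a barrier in enthalpy above the reactant at its lowest located minimum at ωB97M-V/def2-TZVP//B3LYP-D3(BJ)/def2-SVP in the gas phase that comes to 24.1 kcal/mol.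

The free energy of activation is the difference in Gibbs free energy between the transition state and the reactant, the quantity that enters the rate constant. Going from electronic energy to free energy (harmonic, 1 atm) at B3LYP-D3(BJ)/def2-SVP in the gas phase lowers the barrier, counted from the reactant at its lowest located minimum, by 1.5 kcal/mol. The step then has a barrier in free energy (harmonic, 1 atm) above the reactant at its lowest located minimum at ωB97M-V/def2-TZVP//B3LYP-D3(BJ)/def2-SVP in the gas phase that comes to 24.1 kcal/mol. The treatment of the low modes is the next choice, and with it the step shows a barrier in free energy (low modes after Grimme, 1 atm) above the reactant at its lowest located minimum at ωB97M-V/def2-TZVP//B3LYP-D3(BJ)/def2-SVP in the gas phase that comes to 24.1 kcal/mol. The standard state is the last choice on this ladder. The two treatments then give a barrier in free energy (harmonic, 1 M) above the reactant at its lowest located minimum at ωB97M-V/def2-TZVP//B3LYP-D3(BJ)/def2-SVP in the gas phase that comes to 24.1 kcal/mol and a barrier in free energy (low modes after Grimme, 1 M) above the reactant at its lowest located minimum at ωB97M-V/def2-TZVP//B3LYP-D3(BJ)/def2-SVP in the gas phase that comes to 24.1 kcal/mol.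

Where does the step lead once the saddle point is passed? The step has a reaction energy in electronic energy between the minima at the two ends of the path at ωB97M-V/def2-TZVP//B3LYP-D3(BJ)/def2-SVP in the gas phase that comes to -10.9 kcal/mol. It shows a reaction energy in electronic energy between the minima at the two ends of the path at B3LYP-D3(BJ)/def2-SVP in the gas phase that comes to -15.4 kcal/mol.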